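How high is the barrier to turning the acetyl group on this ring nitrogen? Start with the drawing.

`Fc1ccc(cc1)[C@@H]1[C@@H](O[C@H](C)c2cc(C(F)(F)F)cc(C(F)(F)F)c2)CC[C@H]2[C@H]1[CH2:6][N:2]([CH2:5]2)[C:4]([CH3:3])=[O:1]`

The moving part is C4-N2, which joins the acetyl carbon C4, carrying O1 and methyl C3, to N2. N2 sits in a five-membered ring, bonded to C5 and C6, and that ring is fused to a six-membered carbon ring bearing a fluorophenyl group and an ether. The motion is a rotation about the bond from carbon to nitrogen in a tertiary amide. C5 and C6 are the atoms to watch. Both geometries and energies were taken from OrbMol v2 (a neural network potential).

The forecaster had the kind of step, the drawing and a short note on the start, and no number. It reasoned that the nitrogen lone pair was delocalised into the carbonyl at the start, and that rotation broke this link, leaving N2 pyramidal and the axis stretched almost to a single bond. The five-membered ring tied back C5 and C6, so twisting released little strain, and the good ring donor placed the barrier slightly above that of an open-chain dimethyl amide. With nothing around the molecule to stabilise the polar form, the estimate stayed modest. C5 and C6 looked almost equivalent locally, and the aryl group and ether seemed too distant to do more than nudge the barrier. The lower saddle probably had the nitrogen lone pair anti to the carbonyl oxygen.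

Barriers count from the starting form, as gas-phase electronic energy. The path passes through a saddle point 18.1 kcal/mol above the start. The path began from one initial conformer. For the barrier the forecast came to 17.5 kcal/mol, 0.6 kcal/mol too low.

Now the geometry. C4-N2 runs from 1.36 Å at the start to 1.44 Å in the transition structure and to 1.36 Å at the end. The guess of 1.44 Å for the axis at the transition state met the computed value. At the start the sum of the three bond angles at N2 is 360°, at the transition state about 335°, at the end 360°. C4-O1 goes from 1.22 Å at the start to 1.20 Å at the saddle point and to 1.22 Å at the end. C4-C3 goes from 1.51 Å at the start to 1.50 Å in the transition structure and to 1.51 Å at the end.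

Next, the turn itself. The side of O1 is held by C5 at the start and by C6 at the end. The dihedral angle O1-C4-N2-C5 reads 62° in the transition state, against about 0° at the start and about 180° at the end. At the saddle point the dihedral angle O1-C4-N2-C6 comes to -60°; it is about 180° at the start and about 0° at the end. At the saddle point C5 and C6 straddle the carbonyl plane and lean toward O1. Just one of the two paths over the top was computed.

Last, the two ends. End minus start comes to 0.5 kcal/mol, and the two count as level. OrbMol v2 was built to copy ωB97M-V with def2-TZVPD.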